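`Br[C:6](=[CH2:9])[CH:4]=[O:8].C1C[CH:7]=[CH:2]O1`

The question is which bonds are new and which are gone in the step drawn here, and how this step stands within its class. A bromine sits on C6, an aldehyde carbon, C4, stands next to it, and a ring oxygen sits on C2 in the reaction as drawn, `Br[C:6](=[CH2:9])[CH:4]=[O:8].C1C[CH:7]=[CH:2]O1>>Br[C:6]1=[CH:4][O:8][C@H:2]2OCC[C@H:7]2[CH2:9]1`. The step drawn here, read from left to right, is a hetero-Diels-Alder reaction of a heterodiene with an alkene.

The left side holds two molecules. One is an open-chain unsaturated aldehyde: C6 carries the bromine, a double bond to the methylene end C9 and a single bond to C4, and C4 carries a hydrogen and a double bond to O8. The other is a five-membered cyclic enol ether with the double bond C7-C2, in which C2 is bonded to the ring oxygen and C7 to a ring methylene group. The right side holds one molecule with two fused rings. C9-C7 forms and O8-C2 forms, and these two new bonds close a six-membered ring of O8, C4, C6, C9, C7 and C2. C6-C4 rises to a double bond. C9-C6, C4-O8 and C7-C2 each drop to a single bond. The six-membered ring and the five-membered ring share C7-C2. On the right side, C2 carries two oxygens, O8 and the ring oxygen, and both C2 and C7 are drawn as stereocentres.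

Electronic energies in the gas phase are used throughout; by reaction energy is meant the difference between the separate, relaxed molecules of the two sides; the two levels differ in how the energy is computed, not in the structures: the geometries are those of B3LYP-D3(BJ)/def2-SVP. From B3LYP-D3(BJ)/def2-SVP to B3LYP-D3(BJ)/def2-TZVP this step's reaction energy goes from -36.7 kcal/mol to -29.1 kcal/mol; that is a shift of +7.6 kcal/mol. Within the class, over 174 counted steps, the shift has a median of +7.1 kcal/mol, eight of ten from +6.6 kcal/mol to +7.9 kcal/mol; this step, one of those counted, lies inside that span. On a further step of the class, the estimate of the reaction energy at B3LYP-D3(BJ)/def2-TZVP is the value at B3LYP-D3(BJ)/def2-SVP plus 7.1 kcal/mol, allowing 0.8 kcal/mol (how far that span reaches from its median); such a margin covers the move from one level to the other and says nothing of the error left at the second. This step by the rule: -36.7 kcal/mol plus 7.1 kcal/mol comes to -29.6 kcal/mol; the value computed at B3LYP-D3(BJ)/def2-TZVP is -29.1 kcal/mol; the difference, 0.5 kcal/mol, is inside the margin.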